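`C=CC[N+:2](=[CH2:8])[O-:5].C[C:3](C=O)=[CH2:9]`

The bonds C8-C3 and O5-C9 have to be made in this reaction: `C=CC[N+:2](=[CH2:8])[O-:5].C[C:3](C=O)=[CH2:9]>>C=CC[N:2]1[CH2:8][C@:3](C)(C=O)[CH2:9][O:5]1`. The step drawn here, read from left to right, is a 1,3-dipolar cycloaddition of a nitrone to an alkene.

What are the two molecules? The nitrone `C=CC[N+:2](=[CH2:8])[O-:5]` has a carbon-nitrogen double bond between N2 and the methylene carbon C8. N2 carries a formal positive charge and an allyl group. O5, bonded to N2, carries a formal negative charge. The allyl group has a carbon-carbon double bond of its own, and this bond is drawn unchanged on both sides of the arrow.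

The alkene `[CH2:9]=[C:3](C)C=O` has its double bond between C3 and the methylene carbon C9. C3 bears a methyl group and a formyl group, and C9 bears two hydrogens.

Which atoms meet? C8 of the nitrone bonds to C3, the substituted end of the alkene. O5 bonds to C9, the methylene end.

What becomes of the bonds already present? C8-N2 drops to a single bond. C3-C9 drops to a single bond. N2-O5 is drawn single on both sides of the arrow, and no bond is drawn as breaking outright.

What shape does the transition state have? There the reacting atoms form a ring of five atoms, and the shape is endo, with the formyl group's carbonyl s-cis to the C3-C9 double bond.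

What is new in the product `C=CC[N:2]1[CH2:8][C@:3](C)(C=O)[CH2:9][O:5]1`? A five-membered ring of N2, C8, C3, C9 and O5 has closed. C3 now bears four carbon substituents, with its configuration drawn, and the formal charges on N2 and O5 are gone.

Barriers from the separated molecules, in electronic energy, in the gas phase, on geometries optimised at B3LYP-D3(BJ)/def2-SVP. 7.7 kcal/mol at M06-2X/def2-TZVP, 7.7 kcal/mol at ωB97M-V/def2-TZVP: this step's barrier moves by 0.0 kcal/mol between the two. Eight of ten of the 299 steps of its class computed alike show a move between -1.3 kcal/mol and -0.2 kcal/mol, with a median of -0.7 kcal/mol: this step lies over the upper end of that span. What to allow for on a next step of this class computed alike: 0.6 kcal/mol around the barrier at M06-2X/def2-TZVP with the class's median added, as in eight of ten or more of these steps. Tried on this step: 7.0 kcal/mol expected, 7.7 kcal/mol found at ωB97M-V/def2-TZVP: off by 0.7 kcal/mol, outside the allowance.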